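How high is the climb for a radical carbon on a pyridine ring to reach the alkene of the allyl group beside it?

The reaction as drawn is `C1[C@H](C(C)C)c2ncncc2[C@H]1C(c1[c:9]c(N(C(=O)Nc2cc(cc(c2)Cl)Cl)C[CH:4]=[CH2:1])c(OC)nc1)=O>>c1c(Cl)cc(cc1Cl)NC(=O)N1C[C@@H:4]([c:9]2c(cnc(c21)OC)C([C@@H]1c2c([C@H](C1)C(C)C)ncnc2)=O)[CH2:1]`.

The drawing shows an attack of an aryl radical on an allyl group that makes a five-membered ring.

Which bonds change? C4-C9 forms, joining the radical carbon C9 of the ring to the inner alkene carbon C4. C1-C4 falls to a single bond, and in the product the radical sits on the methylene end C1.

What stands next to the reacting atoms? C9 has two ring neighbours: one bears the ketone, the other a nitrogen. That nitrogen carries the allyl group through its methylene, and it also carries the urea carbonyl with its dichlorophenyl group. The new ring runs through this nitrogen and this methylene.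

What is the alkene like to begin with? The calculation returns C1-C4 measuring 1.33 Å at the start of the path.

How close are C9 and C4 at the top of the barrier, and what has become of C1-C4 there? The computed structure shows C4-C9 at 2.25 Å at the saddle and C1-C4 measuring 1.35 Å at the transition state.

And once the ring is closed? The computed geometry has C4-C9 measuring 1.52 Å at the end of the path and C1-C4 measuring 1.48 Å at the end of the path.

What does it cost to reach the top? The source of both geometries and energies is the neural network potential OrbMol v2. For the energies, the zero is the minimum on the reactant side, with gas-phase electronic energy. The calculation gives this step a barrier of 3.8 kcal/mol. The path was traced from a single initial conformer.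

Where does the step finish? For the whole step, the computed figure is a reaction energy that comes to -30.6 kcal/mol between the path's two minima. The potential was built to copy ωB97M-V/def2-TZVPD.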